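Which bonds have to be made and broken in `[BH3-:7][NH3+:4].C/[N:3]=[CH:2]/c1cccc(F)c1>>[BH2:7][NH2:4].C[NH:3][CH2:2]c1cccc(F)c1`? H4-N3 and H7-C2 have to form. H4-N4 and B7-H7 have to break. C2-N3 drops to a single bond. I check the atoms. H4 sits on N4, and H7 sits on B7. N4 carries the formal plus charge, B7 the formal minus charge. On the other partner, N3 carries a methyl group and C2 carries a benzene ring with one fluorine on it. So H4 moves from nitrogen to nitrogen, and H7 moves from boron to carbon.

The step drawn here, read from left to right, is a transfer of two hydrogens from an amine borane to an imine.

Now the calculation. The saddle point and the minima on both sides were optimised at B3LYP-D3(BJ)/def2-SVP, in gas phase. Every other level here is a single point on those geometries. That leaves me two questions. How high is the barrier at the geometry's own level? How far does the number differ at each other level?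

I fix the convention now: unless something else is named, an energy here is an electronic energy at B3LYP-D3(BJ)/def2-SVP in the gas phase, and a barrier is counted from the separated molecules.

I take the shifts first, one part of the level's name at a time. I keep the basis set and change the method part of the name. Going from B3LYP-D3(BJ)/def2-SVP to B3LYP/def2-SVP//B3LYP-D3(BJ)/def2-SVP, in electronic energy in the gas phase, raises the barrier, counted from the separated molecules, by 7.4 kcal/mol. Now I keep the method part and change the basis set. Going from B3LYP-D3(BJ)/def2-SVP to B3LYP-D3(BJ)/6-31G(d)//B3LYP-D3(BJ)/def2-SVP, in electronic energy in the gas phase, raises the barrier, counted from the separated molecules, by 2.6 kcal/mol. Then I turn to a different method, with its own basis set. Going from B3LYP-D3(BJ)/def2-SVP to ωB97X-D/6-311+G(d,p)//B3LYP-D3(BJ)/def2-SVP, in electronic energy in the gas phase, raises the barrier, counted from the separated molecules, by 4.8 kcal/mol. I stay with that method and change the basis set once more. Going from B3LYP-D3(BJ)/def2-SVP to ωB97X-D/def2-TZVP//B3LYP-D3(BJ)/def2-SVP, in electronic energy in the gas phase, raises the barrier, counted from the separated molecules, by 5.9 kcal/mol.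

Now the barriers themselves, in the same order. The calculation starts me off with a barrier in electronic energy above the separated molecules at B3LYP-D3(BJ)/def2-SVP in the gas phase that comes to 6.9 kcal/mol. Next I write down a barrier in electronic energy above the separated molecules at B3LYP/def2-SVP//B3LYP-D3(BJ)/def2-SVP in the gas phase that comes to 14.3 kcal/mol. The same saddle point then has a barrier in electronic energy above the separated molecules at B3LYP-D3(BJ)/6-31G(d)//B3LYP-D3(BJ)/def2-SVP in the gas phase that comes to 9.5 kcal/mol. After that comes a barrier in electronic energy above the separated molecules at ωB97X-D/6-311+G(d,p)//B3LYP-D3(BJ)/def2-SVP in the gas phase that comes to 11.7 kcal/mol. I close this row with a barrier in electronic energy above the separated molecules at ωB97X-D/def2-TZVP//B3LYP-D3(BJ)/def2-SVP in the gas phase that comes to 12.8 kcal/mol.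

That leaves the two ends of the step. The left side holds `[BH3-][NH3+]` and `C/N=C/c1cccc(F)c1`. The right side holds `BN` and `CNCc1cccc(F)c1`. How do the two sides stand in energy? I keep my order of levels. The computed answer begins with a reaction energy in electronic energy between the separate, relaxed molecules of the two sides at B3LYP-D3(BJ)/def2-SVP in the gas phase that comes to -24.0 kcal/mol. Next I note a reaction energy in electronic energy between the separate, relaxed molecules of the two sides at B3LYP/def2-SVP//B3LYP-D3(BJ)/def2-SVP in the gas phase that comes to -22.9 kcal/mol. Then there is a reaction energy in electronic energy between the separate, relaxed molecules of the two sides at B3LYP-D3(BJ)/6-31G(d)//B3LYP-D3(BJ)/def2-SVP in the gas phase that comes to -21.8 kcal/mol. After that comes a reaction energy in electronic energy between the separate, relaxed molecules of the two sides at ωB97X-D/6-311+G(d,p)//B3LYP-D3(BJ)/def2-SVP in the gas phase that comes to -27.6 kcal/mol. My last number is a reaction energy in electronic energy between the separate, relaxed molecules of the two sides at ωB97X-D/def2-TZVP//B3LYP-D3(BJ)/def2-SVP in the gas phase that comes to -26.4 kcal/mol.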